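`O=[C:8]=[CH:3]Br.FC(F)C[CH:7]=[O:9]`

Bonds to make: C3-C7 and C8-O9. C3-C8 drops to a single bond, and C7-O9 drops to a single bond. Reactants are the ketene `O=[C:8]=[CH:3]Br` and the aldehyde `[O:9]=[CH:7]CC(F)F`. C3 is the ketene carbon bearing bromine and one hydrogen; C8 is its other carbon, bonded to the oxygen that stays a carbonyl oxygen. C7 is the aldehyde carbon, bearing the difluoroethyl group, and O9 is the aldehyde oxygen. Every atom of both molecules ends up in the product `O=[C:8]1[O:9][C@@H:7](CC(F)F)[C@@H:3]1Br`. Its ring holds four atoms, in the order C3, C7, O9, C8.

The saddle point and the minima on both sides were optimised at B3LYP-D3(BJ)/def2-SVP; each other level in these notes is a single point on those geometries. How far does the barrier differ from level to level? How high is it at each one? And what about the reaction energy?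

Convention for these notes: the level is B3LYP-D3(BJ)/def2-SVP in the gas phase and the energies are given in electronic energy, unless something else is named; a barrier is counted from the separated molecules.

Shifts come before absolute values. Start with the level that keeps the basis set of the geometry's own level: in electronic energy in the gas phase, the change from B3LYP-D3(BJ)/def2-SVP to B3LYP/def2-SVP//B3LYP-D3(BJ)/def2-SVP raises the barrier, counted from the separated molecules, by 4.9 kcal/mol. Next comes the level with the other basis set: in electronic energy in the gas phase, the change from B3LYP-D3(BJ)/def2-SVP to B3LYP/6-31G(d)//B3LYP-D3(BJ)/def2-SVP raises the barrier, counted from the separated molecules, by 3.2 kcal/mol (this shift includes the effect of dropping the dispersion correction). Last comes the remaining level, a different functional on that second basis set: in electronic energy in the gas phase, the change from B3LYP-D3(BJ)/def2-SVP to M06-2X/6-31G(d)//B3LYP-D3(BJ)/def2-SVP raises the barrier, counted from the separated molecules, by 2.9 kcal/mol.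

Now the barriers themselves, starting from the geometry's own level. The calculation has a barrier of 14.7 kcal/mol in electronic energy above the separated molecules at B3LYP-D3(BJ)/def2-SVP in the gas phase. Taking the levels in the same order, the next entry in my notes is a barrier of 19.7 kcal/mol in electronic energy above the separated molecules at B3LYP/def2-SVP//B3LYP-D3(BJ)/def2-SVP in the gas phase. After that comes a barrier of 17.9 kcal/mol in electronic energy above the separated molecules at B3LYP/6-31G(d)//B3LYP-D3(BJ)/def2-SVP in the gas phase. The remaining level has a barrier of 17.6 kcal/mol in electronic energy above the separated molecules at M06-2X/6-31G(d)//B3LYP-D3(BJ)/def2-SVP in the gas phase.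

Now the whole step, from the two starting molecules to the ring. The geometry's own level has a reaction energy of -37.0 kcal/mol in electronic energy between the separate, relaxed molecules of the two sides at B3LYP-D3(BJ)/def2-SVP in the gas phase. In the same order as before, the single points begin with a reaction energy of -31.7 kcal/mol in electronic energy between the separate, relaxed molecules of the two sides at B3LYP/def2-SVP//B3LYP-D3(BJ)/def2-SVP in the gas phase. Then comes a reaction energy of -33.6 kcal/mol in electronic energy between the separate, relaxed molecules of the two sides at B3LYP/6-31G(d)//B3LYP-D3(BJ)/def2-SVP in the gas phase. The list closes with a reaction energy of -42.1 kcal/mol in electronic energy between the separate, relaxed molecules of the two sides at M06-2X/6-31G(d)//B3LYP-D3(BJ)/def2-SVP in the gas phase.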